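`COC(=O)[C:3](C#N)=[N+:5]=[N-:4].NC(=O)[CH:1]=[CH2:6]`

On one side stands a diazo carbon, C3, which carries a methyl ester group and a cyano group and is joined to N5, and through N5 to the terminal N4. On the other side stands an alkene: its inner carbon C1 carries a primary amide group and one hydrogen, and its other carbon C6 is a methylene end with two hydrogens. The reaction as drawn is `COC(=O)[C:3](C#N)=[N+:5]=[N-:4].NC(=O)[CH:1]=[CH2:6]>>COC(=O)[C@:3]1(C#N)[N:5]=[N:4][CH2:6][C@@H:1]1C(N)=O`.

Which atoms join? C3 bonds to C1, the carbon with the amide group, and the terminal N4 bonds to the methylene end C6. So C3-C1 and N4-C6 are the two new bonds, and they form in the same step.

What becomes of the bonds already there? C3-N5 drops to a single bond, and C1-C6 drops to a single bond. N5-N4 is drawn double on both sides of the arrow. The formal charges drawn on N5 and N4 are absent from the product.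

What does the product look like? Its ring runs from C3 to N5, on to N4, C6 and C1, and back to C3. Every atom of both reactants stays in it, and no hydrogen moves. C3 now carries the ester group, the cyano group, N5 and C1, and C1 carries the amide group, its hydrogen, C3 and C6, so both are stereocentres as drawn.

What shape does the step pass through? At the saddle point the reacting atoms form a ring of five atoms.

How high is the barrier to this saddle point?

Each number in a solvent rests on single points at the gas-phase geometries, in electronic energy at B3LYP-D3(BJ)/def2-SVP, and is set against the gas phase; the barrier is counted from the complex of the two partners; up to 0.5 kcal/mol counts as about the same. The calculation gives a barrier of 23.3 kcal/mol in the gas phase. With the conductor-like model, acetonitrile lowers the barrier by 1.3 kcal/mol; toluene lowers it by 0.7 kcal/mol. With SMD, acetonitrile lowers the barrier by 2.0 kcal/mol; toluene lowers it by 0.9 kcal/mol. The two continuum models part most for acetonitrile: SMD gives a barrier 0.7 kcal/mol lower than the conductor-like model.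

By charge is meant the IAO charge. The labelled atoms are C3, N5 and N4 of the diazo unit and C1 and C6 of the alkene, and at them C3-C1 and N4-C6 form while C3-N5 and C1-C6 drop to single bonds. The labelled atoms bear 0.24 e less charge, whatever its sign, at the transition state than at the reactant end of the path. In every 100 steps computed alike whose labelled atoms bear over 0.10 e less charge, signs aside, at the transition state, acetonitrile in the conductor-like model lowers the barrier in 31, raises it in 33 and leaves it about the same in 36: this step belongs to the 31 with the lower barrier; in SMD acetonitrile lowers this step's barrier.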